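The forecaster could see the structures and which bonds change, and it could see no number from the calculation. The drawing it worked from is `C[C:4](=[CH2:7])[CH2:3][N+:1](C)(C)[O-:5]>>C[C:4]([CH2:7][O:5][N:1](C)C)=[CH2:3]`.

As drawn, from left to right, this step is a [2,3]-Meisenheimer rearrangement of an allylic amine oxide.

On the left, N1 carries two methyl groups, the oxide oxygen O5 and the allyl chain through C3, with a formal plus charge on N1 and a formal minus charge on O5. C4 bears a methyl group and is double-bonded to C7. C3 and C7 are both methylene carbons, with C4 between them. On the right, O5 stays on N1 and is attached to C7 as well, and both formal charges are gone. C3-N1 breaks and C7-O5 forms. C4-C3 rises to a double bond, and C7-C4 drops to a single bond. The two methyl groups stay on N1, and the third methyl group stays on C4.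

The forecaster assumed a single concerted shift. It reasoned that breaking and forming should be closely coupled in a shift of this kind. It expected the two partial bonds to be of similar length. The forecaster concluded that the transition state would be central. It expected C3-N1 to be clearly stretched and C7-O5 to sit at a comparable distance. It reasoned that C7-O5 should be slightly longer because it would be the one still forming. The forecaster thought that three features would fix the barrier: a cationic nitrogen leaving group, an anionic oxygen nucleophile held in place and a substituted alkene. It guessed one figure for that barrier and one length for each of the two bonds.

Now to the calculation, geometry before energy. A chemist planning around this step wants to know how stretched the bonds are, how the charge has moved and what the climb costs.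

Start with the bond that breaks, C3-N1. The optimised structures give a C3-N1 distance of 1.54 Å at the reactant end of the path and a C3-N1 distance of 2.16 Å at the transition state. The forecast of 2.05 Å for C3-N1 proved 0.11 Å too short, which counts as a hit.

Next comes the bond that forms, C7-O5. On this bond the calculation has a C7-O5 distance of 1.42 Å at the product end of the path and a C7-O5 distance of 2.22 Å at the transition state. The forecast of 2.10 Å for C7-O5 proved 0.12 Å too short, which counts as a hit.

With the lengths in hand, the next matter is how far each bond has come. Bond orders are Wiberg bond orders in the IAO basis and charges are IAO charges, at B3LYP-D3(BJ)/def2-SVP. The two bonds drawn as forming and breaking show a bond order of 0.29 for C7-O5 at the transition state and a bond order of 0.35 for C3-N1. Along the chain, the allyl carbons show a bond order of 1.39 for C4-C3 and a bond order of 1.53 for C7-C4. Put as progress, C7-O5 has made 29% of its change in bond order, and C3-N1 has made 61% of its change in bond order. The two forming and breaking bonds have made 45% of their change in bond order on average, with a synchronicity of 0.65 at the transition state. The blind forecast that the transition state would be central holds: the transition state is central. C3-N1 is further along than C7-O5 at the transition state, and along the path C3-N1 changes before C7-O5. The path runs in one stage.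

The charges on the same atoms come next. For the oxygen the calculation has a charge of -0.71 e on O5 at the reactant end of the path and a charge of -0.47 e on O5 at the transition state. The nitrogen shows a charge of 0.29 e on N1 at the reactant end of the path and a charge of 0.17 e on N1 at the transition state. The methylene end that starts on nitrogen shows a charge of -0.16 e on C3 at the reactant end of the path and a charge of -0.26 e on C3 at the transition state. The other methylene end shows a charge of -0.28 e on C7 at the reactant end of the path and a charge of -0.20 e on C7 at the transition state.

That leaves the energy. What follows is enthalpy at ωB97M-V/def2-TZVP on geometries from B3LYP-D3(BJ)/def2-SVP in the gas phase, with each barrier counted from the minimum at the reactant end of the path, wherever nothing else is named. Over the whole step the calculation has a -14.7 kcal/mol reaction energy in enthalpy between the minima at the two ends of the path at ωB97M-V/def2-TZVP//B3LYP-D3(BJ)/def2-SVP in the gas phase. The climb itself comes out as a barrier that comes to 21.0 kcal/mol in enthalpy above the minimum at the reactant end of the path at ωB97M-V/def2-TZVP//B3LYP-D3(BJ)/def2-SVP in the gas phase. The blind forecast of 19.0 kcal/mol for the barrier in enthalpy above the minimum at the reactant end of the path at ωB97M-V/def2-TZVP//B3LYP-D3(BJ)/def2-SVP in the gas phase proved 2.0 kcal/mol too low, which counts as a hit.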